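`C[n:3]1[n:8][n:6][c:9](-c2ccc(-c3ncco3)o2)[n:5]1`

A methyl group sits on N3 and a furan ring sits on C9, the two substituents on the reacting atoms in `C[n:3]1[n:8][n:6][c:9](-c2ccc(-c3ncco3)o2)[n:5]1>>C[N-:3][N+:5]#[C:9]c1ccc(-c2ncco2)o1.[N:8]#[N:6]`.

The step drawn here, read from left to right, is a loss of dinitrogen from a 2-substituted tetrazole to a nitrile imine.

The reactant has a five-membered ring of four nitrogens and one carbon, running N3, N8, N6, C9, N5, with N5 closing back onto N3. C9 lies between N6 and N5, and N8, N6 and N5 carry no substituent. The furan ring joins C9 through a ring carbon next to its oxygen. The other carbon next to that oxygen carries an oxazole ring, linked through the oxazole carbon between its nitrogen and its oxygen. The reactant is drawn with no formal charges.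

As drawn, C9-N6 and N3-N8 break. N8 and N6 leave the ring as dinitrogen, the second product, and N8-N6 is a triple bond there. The other product is an open chain: the methyl group on N3, N3 bonded to N5, N5 bonded to C9, and C9 bonded to the furan ring. C9-N5 is drawn as a triple bond in this product. N3 carries a formal negative charge and N5 a formal positive one. No bond forms between atoms that were unbonded in the reactant.

Every barrier here is an electronic energy at B3LYP-D3(BJ)/def2-SVP; the zero of every barrier is the reactant at its lowest located minimum; the geometries are those optimised in the gas phase, and a solvent model enters by single-point energies on them.

For this step the calculation gives a barrier of 43.6 kcal/mol in the gas phase and of 47.3 kcal/mol in a conductor-like polarizable continuum model of acetonitrile, and the shift is +3.7 kcal/mol.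

Looking at all 274 counted steps of this class, the shifts centre on a median of +3.0 kcal/mol, with eight of ten inside +1.0 kcal/mol to +3.6 kcal/mol; this step is one of the counted; it lies above that span.

If a further step of this class is in question, to get the barrier in the conductor-like model of acetonitrile, add 3.0 kcal/mol to the one in the gas phase, the margin being 2.0 kcal/mol, the farthest that the span runs from its median; no error of a continuum model is in that margin, only the spread of the shift; with 2.0 kcal/mol of margin on 3.0 kcal/mol, eight cases of ten share the sign of the shift, while its size runs from +1.0 kcal/mol to +3.6 kcal/mol.

On the present step 43.6 kcal/mol plus 3.0 kcal/mol comes out at 46.6 kcal/mol; the calculation in the conductor-like model of acetonitrile gives 47.3 kcal/mol; the gap, 0.7 kcal/mol, lies inside the margin; the barrier in the gas phase, left as it is, lies 3.7 kcal/mol from the value computed in the conductor-like model of acetonitrile; the margin goes by the span's longer side, so a step past the end that lies nearer the median may still be inside it.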